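The forecaster pictured the left-hand structure as a strongly electron-rich dipole with a high-lying filled orbital. The step under discussion, as drawn, is `C[C:9]#[N+:1][CH2-:3].O=C(C(F)(F)F)[C:5]1=[CH:6]CCC1>>C[C:9]1=[N:1][CH2:3][C@:5]2(C(=O)C(F)(F)F)CCC[C@H:6]12`. As drawn, from left to right, this step is a 1,3-dipolar cycloaddition of a nitrile ylide to an alkene. Partner A is `[CH2-:3][N+:1]#[C:9]C`, which bears N1, C3 and C9, and partner B is `O=C([C:5]1=[CH:6]CCC1)C(F)(F)F`, which bears C5 and C6.

The drawn structures settle the connectivity and little else. In partner A, C3 is a formally negative carbon attached to N1, and N1 carries a formal positive charge and a triple bond to C9. Partner B is built on a five-membered carbon ring. The trifluoroacetyl group stands on C5, and C6 carries one hydrogen. C9-C6 and C3-C5 are the two bonds that form, and their closure joins C9, N1, C3, C5 and C6 into a new ring.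

The forecaster reasoned that the trifluoroacetyl group would pull density out of the double bond. It judged that C6 would be the most electrophilic carbon of the alkene and would have the largest empty-orbital coefficient. The forecaster concluded that a nucleophilic dipole and an electron-poor alkene would meet over a small electronic barrier. The trisubstituted alkene and the new quaternary center should add some cost to it. The forecaster argued that C9 would carry the larger filled-orbital coefficient of the dipole. C9 should then reach toward C6, and that bond was expected to be the one well along. The forecaster reasoned that C3-C5 would trail it, because that bond would close a quaternary center on a ring carbon already bearing the acyl group. Both forming bonds should still be long at the saddle point, with the ring unclosed. The forecaster inferred that the transition state would sit early along the path.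

The frontier levels of the two molecules open the computed side of the case. Partner A has the HOMO of partner A at -5.3 eV at B3LYP-D3(BJ)/def2-SVP and the LUMO of partner A at -0.1 eV at B3LYP-D3(BJ)/def2-SVP. Partner B has the HOMO of partner B at -7.5 eV at B3LYP-D3(BJ)/def2-SVP and the LUMO of partner B at -2.3 eV at B3LYP-D3(BJ)/def2-SVP. The gap from the HOMO of partner A to the LUMO of partner B at B3LYP-D3(BJ)/def2-SVP, 3.1 eV, is smaller than the gap from the HOMO of partner B to the LUMO of partner A at B3LYP-D3(BJ)/def2-SVP, 7.3 eV.

The energy of the saddle point is the next question. Unless something else is named, an energy here is an electronic energy at ωB97M-V/def2-TZVP on geometries from B3LYP-D3(BJ)/def2-SVP in the gas phase and a barrier is counted from the separated molecules. Two figures describe the climb. The first is a barrier that comes to 3.2 kcal/mol above the complex of the two partners, in electronic energy at ωB97M-V/def2-TZVP//B3LYP-D3(BJ)/def2-SVP in the gas phase. The second is a barrier that comes to -2.7 kcal/mol above the separated molecules, in electronic energy at ωB97M-V/def2-TZVP//B3LYP-D3(BJ)/def2-SVP in the gas phase. The blind forecast of 8.0 kcal/mol for the barrier in electronic energy above the separated molecules at ωB97M-V/def2-TZVP//B3LYP-D3(BJ)/def2-SVP in the gas phase came out 10.7 kcal/mol too high. Counted from the separated molecules this barrier is negative: the two first bind to a complex 5.9 kcal/mol below them, and the saddle point still lies below where they started.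

The geometry comes next. The transition state of this step has the s-trans shape, with the oxygen of the carbonyl group on C5 on the side of its bond to C5 away from the double bond C6-C5. In the optimised structure, the calculation has a C9-C6 distance of 2.36 Å at the transition state, and the forecast of 2.20 Å for C9-C6 came out 0.16 Å too short. The second forming bond shows a C3-C5 distance of 2.87 Å, and the forecast of 2.70 Å for C3-C5 came out 0.17 Å too short. The path ends in the product, with a C9-C6 distance of 1.52 Å at the product end of the path and a C3-C5 distance of 1.58 Å. Over the whole step the calculation gives a reaction energy that comes to -75.7 kcal/mol between the separate, relaxed molecules of the two sides, in electronic energy at ωB97M-V/def2-TZVP//B3LYP-D3(BJ)/def2-SVP in the gas phase.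

The electronic structure of the saddle point remains. By bond order is meant the Wiberg bond order in the IAO basis, by charge the IAO charge, at B3LYP-D3(BJ)/def2-SVP. The two forming bonds have a bond order of 0.23 for C9-C6 at the transition state and a bond order of 0.09 for C3-C5. Two bonds of the starting molecules show a bond order of 1.55 for C6-C5 and a bond order of 1.53 for C3-N1. Between the partners, partner A has given up 0.22 e of charge at the transition state, and partner B has taken up 0.22 e of charge at the transition state. In terms of progress, C9-C6 has made 20% of its change in bond order at the transition state, and C3-C5 has made 8% of its change in bond order. The calculation also yields a synchronicity of 0.59 at the transition state, and on average the two forming bonds stand at 14% of their change in bond order at the transition state. That leaves the place of the saddle point along the path. The blind forecast that the transition state would be early holds: the transition state is early.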